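`C[O:5][C:4]1(CCS(=O)(CC1)=O)[C:3](=[O:1])[N:7]1[CH2:6]C[C@](S(=O)(=O)c2ccc(F)cc2)([CH2:2]1)c1ccc(C(C(F)(F)F)(F)C(F)(F)F)cc1`

The part that moves here is the acyl group on N7, the nitrogen of a pyrrolidine ring, and it turns about the bond C3-N7.

`C[O:5][C:4]1(CCS(=O)(CC1)=O)[C:3](=[O:1])[N:7]1[CH2:6]C[C@](S(=O)(=O)c2ccc(F)cc2)([CH2:2]1)c1ccc(C(C(F)(F)F)(F)C(F)(F)F)cc1`

The motion is a rotation about the bond from carbon to nitrogen of a tertiary amide. On the ring side, N7 holds the methylenes C2 and C6. C2 is bonded to the quaternary ring carbon that carries the sulfonyl group and the fluorinated aryl group, while C6 has a plain methylene as its neighbour. On the acyl side, C3 holds O1 and C4, and C4 carries the methoxy oxygen O5 and sits in the sulfone ring. A neural network potential named OrbMol v2 gave both geometries and energies.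

The forecaster began with the link itself, a carbonyl joined to a ring nitrogen, and judged that it had real partial double-bond character and that an unhindered amide of this kind took a fair push to twist. Here the acyl carbon had a fully substituted neighbour, C4, and the forecaster reasoned that its bulk pressed on whichever ring methylene lay opposite O1, leaving the ground state strained and somewhat twisted, with much of that strain released on rotation and the barrier noticeably lower. The methoxy on C4 seemed to make the carbonyl a little more demanding of the nitrogen's lone pair, the sulfonyl and fluorinated aryl carbon seemed to make that lone pair a little poorer, and the forecaster took these effects as roughly cancelling. The rotamers, in the forecaster's view, differed only in which methylene faced C4. At the start C2 sat beside O1 and the plainer C6 faced C4, whereas at the end C2 faced C4 and brought the aryl and sulfonyl groups toward the methoxy and the sulfone ring, a cost softened by those groups being able to lean away, which left the end slightly higher. At the saddle the forecaster pictured conjugation lost, the nitrogen pyramidalising and C3-N7 lengthening.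

Counting starts at the starting minimum, with gas-phase electronic energy, unless noted. The calculation found a barrier of 17.5 kcal/mol in electronic energy. The path started from a single initial conformer. The same path carries a free energy barrier of 17.5 kcal/mol at 298 K (low modes after Grimme) and a return barrier of 13.7 kcal/mol in electronic energy. Counted from the start, the final form is 3.8 kcal/mol higher in electronic energy. The free energy of the step at 298 K comes to 4.4 kcal/mol. The potential imitates ωB97M-V/def2-TZVPD.

The atoms around the bond tell the story of the turn. The side of O1 is held by C2 in the form it leaves and by C6 in the form it reaches. At the saddle point the torsion angle O1-C3-N7-C6 comes to 61°; it is about 180° in the form it leaves and about 10° in the form it reaches. The torsion angle O1-C3-N7-C2 goes from about 5° through -56° at the transition state to about 160°. At the transition state both groups on N7 lean toward O1, one on each face of the carbonyl plane. In the form it leaves C3-N7 is 1.36 Å, at the transition state 1.44 Å, in the form it reaches 1.37 Å. In the form it leaves the angle sum at N7 is 360°, at the transition state about 330°, in the form it reaches 354°. Just one of the two ways over the top was followed. C3-O1 runs from 1.22 Å in the form it leaves to 1.20 Å in the transition structure and to 1.22 Å in the form it reaches. In the form it leaves C3-C4 is 1.54 Å, at the saddle point 1.53 Å, in the form it reaches 1.55 Å. C4-C3 turns as well on the way: the dihedral angle O5-C4-C3-O1 is about -145° in the form it leaves, 0° at the transition state and about 10° in the form it reaches.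

Set against the forecast, the numbers read as follows. On the barrier in electronic energy the forecaster gave 14.0 kcal/mol, which is 3.5 kcal/mol too low. The guess for the end minus the start in electronic energy, 0.6 kcal/mol, came out 3.2 kcal/mol too low. For the axis at the saddle point the guess, 1.44 Å, equals what was computed.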